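`COC/[N:6]=[C:2](\C)[O:3][c:4]1ccccc1`

Three groups sit at the reacting atoms as drawn: a phenyl group on O3, attached through its ring carbon C4; a methoxymethyl group on N6; and a methyl group on C2, the carbon that links O3 and N6, in the step written as `COC/[N:6]=[C:2](\C)[O:3][c:4]1ccccc1>>COC[N:6]([C:2](C)=[O:3])[c:4]1ccccc1`. As drawn, from left to right, this step is a Chapman rearrangement. The phenyl ring carries no further substituent, and the two ring carbons next to C4 each bear a hydrogen atom. The reactant is a phenyl imidate of acetic acid, with a double bond between C2 and N6 and a single bond between C2 and O3. The product is a tertiary amide, an acetamide whose nitrogen N6 bears the phenyl group beside the methoxymethyl group, with C2 and O3 now forming the carbonyl group. The new bond on the product side is C4-N6, between the ring carbon and the nitrogen. The bond that is gone is C4-O3, between the same ring carbon and the oxygen. As drawn, O3-C2 rises to a double bond, and C2-N6 drops to a single bond. The atoms O3, C2 and N6 make up a chain of three atoms, and C4 is bonded to one end of that chain in the reactant and to the other end in the product. The two reaction energies told here are taken between the reactant and the product, each at its lowest located minimum, as the product side's energy less the reactant side's; throughout this class one molecule becomes another; a single level serves throughout, B3LYP-D3(BJ)/def2-SVP in the gas phase, for geometries and harmonic frequencies too; free energies are for ideal gases at 298.15 K, each species at 1 atm. In electronic energy the reaction energy is -21.4 kcal/mol, in free energy -20.0 kcal/mol: this step's correction comes to +1.4 kcal/mol. The entropy term alone comes to +0.8 kcal/mol: as many molecules leave as entered, and what changes is mostly vibration; the rest of the correction, +0.6 kcal/mol, is zero-point energy and thermal enthalpy. Over 14,077 computed steps of every class in which one molecule becomes another (up to 26 non-hydrogen atoms), around a median of 0.0 kcal/mol, four in five of the corrections lie from -1.7 kcal/mol to +2.8 kcal/mol; for a step whose class is not counted, that gives: the electronic reaction energy as it stands, margin 2.8 kcal/mol. Set apart as this class, 151 counted steps show a median correction of +1.0 kcal/mol, with +0.4 kcal/mol to +1.9 kcal/mol for four in five; this step's own correction lies inside that range. For a further step of the class: add 1.0 kcal/mol to its electronic reaction energy to obtain the one in free energy; margin 0.9 kcal/mol, as far as that range reaches from the median; neither margin says how accurate a reaction energy is at this level: each measures the spread of the correction. Here the rule by the count of molecules leaves -21.4 kcal/mol as it stands, and the calculation gives -20.0 kcal/mol: a gap of 1.4 kcal/mol, inside that rule's margin of 2.8 kcal/mol. By the class's median, -21.4 kcal/mol plus 1.0 kcal/mol, the estimate for this step is -20.4 kcal/mol: a gap of 0.4 kcal/mol to the computed -20.0 kcal/mol, inside the class's margin of 0.9 kcal/mol; of the two the class's rule lands nearer.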